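Read as drawn, the case is compact. The molecule `C=CC[N+:8](=[CH2:9])[O-:7]` carries an allyl group on N8, and its two reacting ends are O7 and C9. In the first reaction, `C=CC[N+:8](=[CH2:9])[O-:7].C/[CH:6]=[CH:5]/C>>C=CC[N:8]1[CH2:9][C@@H:6](C)[C@H:5](C)[O:7]1`, it meets `C/[CH:6]=[CH:5]/C`, whose alkene carbons C5 and C6 each bear a methyl group. In the second, `C=CC[N+:8](=[CH2:9])[O-:7].C/[CH:5]=[CH:6]/[N+](=O)[O-]>>C=CC[N:8]1[CH2:9][C@@H:6]([N+](=O)[O-])[C@H:5](C)[O:7]1`, it meets `C/[CH:5]=[CH:6]/[N+](=O)[O-]`, where C5 again bears a methyl group and C6 bears a nitro group. These are the methyl member and the nitro member, named after the group on C6. Both reactions form the same two bonds, C9-C6 and O7-C5, and close a ring of five atoms. The group that differs stands directly on C6, an atom that takes on a new bond.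

The forecaster reasoned that a plain dialkyl alkene would offer no low-lying accepting orbital. It expected a weak interaction in the methyl member and a comparatively high barrier. The forecaster reasoned that a nitro group conjugated with the double bond would lower the accepting orbital dramatically and polarize the alkene. It expected the resulting match between the partners to lower the barrier considerably. The forecaster concluded that the nitro member would have the lower barrier and committed to a figure for the gap.

Unless something else is named, barriers are counted from the separated molecules and given in electronic energy, in the gas phase, at ωB97M-V/def2-TZVP//B3LYP-D3(BJ)/def2-SVP. As to the direction of the effect, the blind forecast that the nitro member would have the lower barrier holds: the barrier in electronic energy above the separated molecules at ωB97M-V/def2-TZVP//B3LYP-D3(BJ)/def2-SVP in the gas phase for the methyl member, 15.0 kcal/mol, is higher than that for the nitro member, 6.4 kcal/mol. The blind forecast of 7.0 kcal/mol for the gap by which the nitro member would lie below the other, both barriers taken in electronic energy above the separated molecules at ωB97M-V/def2-TZVP//B3LYP-D3(BJ)/def2-SVP in the gas phase, came out 1.6 kcal/mol too small, which counts as a hit. In the calculation, the barrier in electronic energy above the separated molecules at ωB97M-V/def2-TZVP//B3LYP-D3(BJ)/def2-SVP in the gas phase of the nitro member lies 8.6 kcal/mol below that of the methyl member. Read at the level of the geometries, the barrier in electronic energy above the separated molecules at B3LYP-D3(BJ)/def2-SVP in the gas phase for the nitro member, 1.5 kcal/mol, is lower than that for the methyl member, 9.6 kcal/mol.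

In both members the reacting atoms form a ring of five atoms at the transition state, and the one computed for the nitro member is exo. The bond to ask about next is C9-C6, which ends on the carbon bearing the varied group. The optimised structures give this answer: C9-C6 at the transition state of the nitro member, 2.27 Å, is longer than that bond at the transition state of the methyl member, 2.17 Å. The other new bond, O7-C5, ends on the carbon that bears a methyl group in both members. For this bond, O7-C5 at the transition state of the methyl member, 2.16 Å, is longer than that bond at the transition state of the nitro member, 1.94 Å.

Bond orders are Wiberg bond orders in the IAO basis, at B3LYP-D3(BJ)/def2-SVP. Turning from distances to the progress of the two new bonds, the mean share of their change in bond order that the two forming bonds have made at the transition state of the methyl member, 37%, and that at the transition state of the nitro member, 40%, are about the same. How evenly do they change? The synchronicity at the transition state of the nitro member, 0.84, is smaller than that at the transition state of the methyl member, 0.93. Along the path, the transition state of the methyl member is early, and the transition state of the nitro member is central.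

The step ends at `C=CCN1C[C@@H](C)[C@H](C)O1` in one case and at `C=CCN1C[C@@H]([N+](=O)[O-])[C@H](C)O1` in the other, and the reaction energy in electronic energy between the separate, relaxed molecules of the two sides at ωB97M-V/def2-TZVP//B3LYP-D3(BJ)/def2-SVP in the gas phase for the methyl member, -35.6 kcal/mol, and that for the nitro member, -34.7 kcal/mol, are about the same.

Does the C9-C6 distance at the transition state go along with the barrier here?

In this pair the lower barrier in electronic energy above the separated molecules at ωB97M-V/def2-TZVP//B3LYP-D3(BJ)/def2-SVP in the gas phase goes with the longer C9-C6 distance at the transition state.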